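Let us begin with what the forecaster had in front of it: the structures, the bonds that change and the question, and no number of the calculation. Here is the step on our board: `O=C[C@H:1]([F:2])[CH2:9][SiH3:3]>>O=C[CH:1]=[CH2:9].[F:2][SiH3:3]`. The step drawn here, read from left to right, is a four-centre beta-elimination of a 2-substituted ethylsilane.

We read the drawing from left to right. C1 bears F2 and the aldehyde group, and it is joined to C9, which carries the silyl group through Si3. On the right, C9-C1 is a double bond beside the aldehyde group, and F2 sits on Si3 in a separate molecule. Two bonds break, Si3-C9 and C1-F2, and one forms, Si3-F2, while C9-C1 rises to a double bond.

The forecaster pictured the silyl group swinging over to the fluorine on the neighbouring carbon in a single reorganization across four atoms. That four-membered arrangement should cost energy, and silicon would have to bend its substituents toward a trigonal-bipyramidal shape. The forecaster concluded that these costs would give a barrier within reach. The forecaster reasoned that the very strong bond silicon makes to fluorine would make the reaction strongly exothermic, so the transition state should be central. The forecaster pictured both breaking bonds stretched at that point and not yet dissolved.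

Now we turn to the calculation. The optimised saddle point has the aldehyde carbonyl s-cis to the forming C9-C1 double bond, and it carries a single imaginary frequency of 501i cm-1. How far apart are the atoms there? For the silicon and C9 we have an Si3-C9 distance of 1.90 Å at the reactant end of the path and an Si3-C9 distance of 2.12 Å at the transition state. The forecast of 2.30 Å for Si3-C9 was 0.18 Å too long. Moving over to the other breaking bond, we find a C1-F2 distance of 1.39 Å at the reactant end of the path and a C1-F2 distance of 1.90 Å at the transition state. The forecast of 1.95 Å for C1-F2 was 0.05 Å too long, which counts as a hit. The new contact comes in with an Si3-F2 distance of 1.91 Å, and beside it we can write an Si3-F2 distance of 1.64 Å at the product end of the path.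

What about the energy of all this? What follows is electronic energy at B3LYP-D3(BJ)/def2-SVP in the gas phase wherever nothing else is named, with each barrier counted from the reactant at its lowest located minimum. For the step as a whole the calculation returns a -11.2 kcal/mol reaction energy in electronic energy between the separate, relaxed molecules of the two sides at B3LYP-D3(BJ)/def2-SVP in the gas phase. The climb to the saddle point comes out as a barrier of 36.9 kcal/mol in electronic energy above the reactant at its lowest located minimum at B3LYP-D3(BJ)/def2-SVP in the gas phase. The blind forecast of 28.0 kcal/mol for the barrier in electronic energy above the reactant at its lowest located minimum at B3LYP-D3(BJ)/def2-SVP in the gas phase was 8.9 kcal/mol too low.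

That leaves the look of the transition state. By bond order is meant the Wiberg bond order in the IAO basis, by charge the IAO charge. At the saddle point we read Si3-F2 with a bond order of 0.34 at the transition state, Si3-C9 with a bond order of 0.52 and C1-F2 with a bond order of 0.30. Between the two carbons we have C9-C1 with a bond order of 1.37. On the fluorine we find -0.32 e on F2 at the reactant end of the path and -0.49 e on F2 at the transition state. On the silicon we find 0.63 e on Si3 at the reactant end of the path and 0.79 e on Si3 at the transition state.

And the motion across the saddle point? Si3-F2 makes up 21% of the stretching of the three forming and breaking bonds in the imaginary mode, Si3-C9 makes up 23% of the stretching of the three forming and breaking bonds in the imaginary mode and C1-F2 makes up 56% of the stretching of the three forming and breaking bonds in the imaginary mode. Along the path the bonds change in one stage.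

How far has each bond come? Si3-F2 has covered 47% of the way to its product bond order at the transition state, Si3-C9 has covered 43% of the way to its product bond order and C1-F2 has covered 65% of the way to its product bond order. At the transition state, Si3-F2 is less advanced than C1-F2, and at the transition state, Si3-C9 is less advanced than C1-F2. The three forming and breaking bonds have made 52% of their change in bond order on average at the transition state. The blind forecast that the transition state would be central holds: the transition state is central.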